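Question: what happens to the bonds along the path of the step `Fc1cc(F)cc(N2[CH2:9][CH:1]=[CH:6][CH2:5]2)c1>>Fc1cc(F)cc(-n2[cH:9][cH:1][cH:6][cH:5]2)c1.[H][H]`, and how high is its barrier?

At the reactant end of the path stands `Fc1cc(F)cc(N2[CH2:9][CH:1]=[CH:6][CH2:5]2)c1`. Its five-membered ring is built from the nitrogen, C9, C1, C6 and C5. The nitrogen also carries a benzene ring with fluorine on both meta positions. C1 and C6 share the double bond of the five-membered ring. C9 and C5 are the two ring carbons bonded to the nitrogen, and each is a methylene group: H9 is one of the hydrogens on C9, H5 one of the hydrogens on C5.

The step drawn here, read from left to right, is a loss of dihydrogen from a five-membered ring (a 1,4-elimination across the ring).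

Two bonds break in this step, H9-C9 and C5-H5, and one forms, H9-H5, which gives `[H][H]`. The other product is `Fc1cc(F)cc(-n2[cH:9][cH:1][cH:6][cH:5]2)c1`, whose five-membered ring holds the same five atoms, with one hydrogen left on each of its four carbons. In the drawing C1-C6 drops to a single bond, while C9-C1 and C6-C5 each rise to a double bond. C9 and C5 are separated by C1 and C6 on one side and by the nitrogen on the other, so H9 and H5 stand on two different ring carbons.

The three bonds to watch are H9-C9, C5-H5 and H9-H5. By bond order is meant the Wiberg bond order in the IAO basis, by charge the IAO charge. What follows is electronic energy at B3LYP-D3(BJ)/def2-SVP in the gas phase, with each barrier counted from the minimum at the reactant end of the path, wherever nothing else is named.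

Look at H9, H5 and the two carbons that hold them: 4% into the stretch of the path in which the bonds change, the electronic energy at B3LYP-D3(BJ)/def2-SVP in the gas phase stands at 30.3 kcal/mol above the minimum at the reactant end of the path; H9-H5 is 1.65 Å long (bond order 0.05), H9-C9 is 1.19 Å long (0.85), C5-H5 is 1.19 Å long (0.86).

Where on the path does the transition state lie? The transition state comes at 36% of the stretch of the path in which the bonds change. The climb to it is a barrier of 55.8 kcal/mol in electronic energy above the minimum at the reactant end of the path at B3LYP-D3(BJ)/def2-SVP in the gas phase. Beside that stands a barrier of 57.3 kcal/mol in electronic energy above the minimum at the reactant end of the path at ωB97M-V/def2-TZVP//B3LYP-D3(BJ)/def2-SVP in the gas phase.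

How far have the three bonds changed there? The three forming and breaking bonds have made 45% of their change in bond order at the transition state, on average: by that measure (under 40% early, over 60% late) it is central; where it lies on the way, in per cent of the stretch, is another measure.

Do H9-C9 and C5-H5 change one after the other or together? Along the path H9-C9 and C5-H5 change together. And H9-C9 beside H9-H5? Along the path H9-C9 and H9-H5 change together. Along the path the bonds change in one stage.

Where is each of the three bonds half changed? H9-C9 is half changed at 37% of the stretch of the path in which the bonds change, C5-H5 is half changed at 37% of that stretch, and H9-H5 is half changed at 41% of that stretch.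

Beyond the transition state the atoms to look at are again H9 and H5, with C9 and C5: 76% into the stretch of the path in which the bonds change, the electronic energy at B3LYP-D3(BJ)/def2-SVP in the gas phase stands at 35.8 kcal/mol above the minimum at the reactant end of the path; H9-H5 is 0.78 Å long (bond order 0.86), H9-C9 is 1.92 Å long (0.09), C5-H5 is 1.92 Å long (0.09).

From the point at 76% of that stretch the energy has 24.4 kcal/mol yet to fall to the minimum at the product end of the path. The step has a reaction energy that comes to 11.4 kcal/mol in electronic energy between the minima at the two ends of the path at B3LYP-D3(BJ)/def2-SVP in the gas phase.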